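`C[C@H:5]1[N:3]=[N:7][CH2:6][CH:9]=[C:2]1C1OCCO1`

Two bonds have to break in this reaction, C5-N3 and C6-N7. While the ring comes apart, C5-C2 rises to a double bond, C9-C6 rises to a double bond and C2-C9 drops to a single bond. N3 and N7 leave as one molecule of nitrogen, with N7-N3 ending as its triple bond. Take one member as the worked case: `C[C@H:5]1[N:3]=[N:7][CH2:6][CH:9]=[C:2]1C1OCCO1>>C/[CH:5]=[C:2](\C1OCCO1)[CH:9]=[CH2:6].[N:3]#[N:7]`. There the diene is `C=C/C(=C/C)C1OCCO1` and the other product is `N#N`.

Every one of the six members starts from the same kind of molecule: a six-membered ring of four carbons and two nitrogens, with a nitrogen-nitrogen double bond and one carbon-carbon double bond. A methyl group stands on C5, C6 is a plain methylene, and C9 carries one hydrogen. Anyone who wants these dienes has a few plain questions. How high is the climb out of the ring? Does the group on C2 move it? What else changes from member to member along with it? Do the two carbon-nitrogen bonds go evenly, and does the group tip that balance?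

Only the group on C2 differs. C2 is bonded to C5 on one side and to C9 on the other, and it is one end of the ring's carbon-carbon double bond. That puts the group one ring bond from C5, which gives up its nitrogen, and two ring bonds from C6, the other carbon that does.

Sorted by the atom that joins the group to C2, the six fall into three lots. Three join through carbon: the member with the oxygen ring, `C[C@H:5]1[N:3]=[N:7][CH2:6][CH:9]=[C:2]1C1OCCO1`, the trifluoromethyl member `C[C@@H:5]1[N:3]=[N:7][CH2:6][CH:9]=[C:2]1C(F)(F)F` and the (trimethylsilyl)methyl member `C[C@H:5]1[N:3]=[N:7][CH2:6][CH:9]=[C:2]1C[Si](C)(C)C`. One joins through oxygen: the tert-butoxy member `C[C@@H:5]1[N:3]=[N:7][CH2:6][CH:9]=[C:2]1OC(C)(C)C`. Two put a halogen straight on C2: the fluoro member `C[C@H:5]1[N:3]=[N:7][CH2:6][CH:9]=[C:2]1F` and the chloro member `C[C@@H:5]1[N:3]=[N:7][CH2:6][CH:9]=[C:2]1Cl`. The three carbon-linked groups are quite different from one another. The attached carbon of the oxygen ring holds two oxygens, that of the trifluoromethyl group holds three fluorines, and in the (trimethylsilyl)methyl group a methylene stands between C2 and silicon. Looked at by what the group contains, oxygen is present in the member with the oxygen ring and in the tert-butoxy member, and fluorine in the trifluoromethyl and fluoro members. I will read the results in those pairs, with the chloro and (trimethylsilyl)methyl members as the third pair.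

Now the climb. The level is ωB97M-V/def2-TZVP//B3LYP-D3(BJ)/def2-SVP in the gas phase and the energies are given in electronic energy, unless something else is named; a barrier is counted from the reactant at its lowest located minimum. Of the two members with oxygen in the group, the barrier in electronic energy above the reactant at its lowest located minimum at ωB97M-V/def2-TZVP//B3LYP-D3(BJ)/def2-SVP in the gas phase for the tert-butoxy member, 13.6 kcal/mol, is higher than that for the 1,3-dioxolan-2-yl member, 12.5 kcal/mol. Of the two with fluorine, the barrier in electronic energy above the reactant at its lowest located minimum at ωB97M-V/def2-TZVP//B3LYP-D3(BJ)/def2-SVP in the gas phase for the trifluoromethyl member, 11.5 kcal/mol, and that for the fluoro member, 11.3 kcal/mol, are about the same. For the remaining pair, the barrier in electronic energy above the reactant at its lowest located minimum at ωB97M-V/def2-TZVP//B3LYP-D3(BJ)/def2-SVP in the gas phase for the chloro member, 11.1 kcal/mol, is lower than that for the (trimethylsilyl)methyl member, 12.2 kcal/mol. Across the whole series the calculation finds a range of 2.5 kcal/mol between the lowest and the highest value of the barrier in electronic energy above the reactant at its lowest located minimum at ωB97M-V/def2-TZVP//B3LYP-D3(BJ)/def2-SVP in the gas phase in the series.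

Now the reaction energies. The two members with oxygen come out at a reaction energy for the 1,3-dioxolan-2-yl member of -31.8 kcal/mol in electronic energy between the separate, relaxed molecules of the two sides at ωB97M-V/def2-TZVP//B3LYP-D3(BJ)/def2-SVP in the gas phase, beside a reaction energy for the tert-butoxy member of -35.0 kcal/mol in electronic energy between the separate, relaxed molecules of the two sides at ωB97M-V/def2-TZVP//B3LYP-D3(BJ)/def2-SVP in the gas phase. The two with fluorine stand at a reaction energy for the trifluoromethyl member of -33.2 kcal/mol in electronic energy between the separate, relaxed molecules of the two sides at ωB97M-V/def2-TZVP//B3LYP-D3(BJ)/def2-SVP in the gas phase, beside a reaction energy for the fluoro member of -39.3 kcal/mol in electronic energy between the separate, relaxed molecules of the two sides at ωB97M-V/def2-TZVP//B3LYP-D3(BJ)/def2-SVP in the gas phase. The remaining pair has a reaction energy for the chloro member of -38.3 kcal/mol in electronic energy between the separate, relaxed molecules of the two sides at ωB97M-V/def2-TZVP//B3LYP-D3(BJ)/def2-SVP in the gas phase, beside a reaction energy for the (trimethylsilyl)methyl member of -35.7 kcal/mol in electronic energy between the separate, relaxed molecules of the two sides at ωB97M-V/def2-TZVP//B3LYP-D3(BJ)/def2-SVP in the gas phase. Does the reaction energy go along with the barrier here?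

Among the six members, in five of the seven pairs that differ in both, the lower barrier in electronic energy above the reactant at its lowest located minimum at ωB97M-V/def2-TZVP//B3LYP-D3(BJ)/def2-SVP in the gas phase goes with the lower reaction energy between the separate, relaxed molecules of the two sides, in the other two with the higher: the two do not go one way together; in one further pair the barrier differs though the reaction energy does not.

The next thing to look at is the pair of breaking bonds at the transition state. Do C5-N3 and C6-N7 stretch evenly, and does that change with the group on C2? Taking the pairs in the same order, C5-N3 at the transition state of the 1,3-dioxolan-2-yl member, 1.85 Å, and C6-N7, 1.83 Å, are about the same, while C5-N3 at the transition state of the tert-butoxy member, 1.87 Å, is longer than C6-N7, 1.80 Å. With fluorine in the group, C5-N3 at the transition state of the trifluoromethyl member, 1.83 Å, and C6-N7, 1.83 Å, are about the same, while C5-N3 at the transition state of the fluoro member, 1.88 Å, is longer than C6-N7, 1.77 Å. In the remaining pair, C6-N7 at the transition state of the chloro member, 1.79 Å, is shorter than C5-N3, 1.86 Å, and C5-N3 at the transition state of the (trimethylsilyl)methyl member, 1.85 Å, is longer than C6-N7, 1.80 Å.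

Distance is one measure of a breaking bond, and bond order is another. By bond order is meant the Wiberg bond order in the IAO basis, by charge the IAO charge, at B3LYP-D3(BJ)/def2-SVP. How far along the path does the reaction stand at this point? The transition state is early in all six members. For the two bonds of the trifluoromethyl member, C5-N3 has made 38% of its change in bond order at the transition state of the trifluoromethyl member, and C6-N7 has made 38% of its change in bond order. C6-N7 and C5-N3 are about equally far along at the transition state of the trifluoromethyl member. In the tert-butoxy member, C5-N3 has made 40% of its change in bond order at the transition state of the tert-butoxy member, and C6-N7 has made 36% of its change in bond order. At the transition state of the tert-butoxy member, C5-N3 and C6-N7 are about equally far along. In the fluoro member, C5-N3 has made 40% of its change in bond order at the transition state of the fluoro member, and C6-N7 has made 34% of its change in bond order.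

One more quantity is worth a look: the charge on C5, the ring carbon next to the one that carries the group. Set side by side, the members show C5 with a charge of -0.10 e, C5 with a charge of -0.08 e at the transition state of the tert-butoxy member and C5 with a charge of -0.07 e at the transition state of the chloro member. The other three show C5 with a charge of -0.06 e at the transition state of the (trimethylsilyl)methyl member, C5 with a charge of -0.05 e at the transition state of the trifluoromethyl member and C5 with a charge of -0.05 e at the transition state of the 1,3-dioxolan-2-yl member.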